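What is "the barrier" of this ring opening, when one saddle point seems to carry several numbers?

Start with the bonds in `C[C@H:7]1[O:6][CH:8]=[C:1]1F>>C/[CH:7]=[C:1](\F)[CH:8]=[O:6]`. O6-C7 breaks. O6-C8 rises to a double bond, C1-C7 rises to a double bond, and C8-C1 drops to a single bond. The reactant has a four-membered ring with a fluorine and a methyl group on its carbons, and the product is an open chain that ends in an aldehyde group. The step drawn here, read from left to right, is a four-electron ring opening of a 2H-oxete.

Two questions stand open, and you can ask them from the structures alone. How high is the saddle point between these two ends? And how does that height depend on the kind of energy we quote?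

Every answer needs a convention: the level is ωB97M-V/def2-TZVP//B3LYP-D3(BJ)/def2-SVP in the gas phase and the energies are given in electronic energy, unless something else is named; a barrier is counted from the reactant at its lowest located minimum. The plain starting number is the bare electronic one, and the calculation puts the step at a 27.4 kcal/mol barrier in electronic energy above the reactant at its lowest located minimum at ωB97M-V/def2-TZVP//B3LYP-D3(BJ)/def2-SVP in the gas phase.

Now take the kinds of energy one at a time, for this one saddle point. Zero-point energy comes next, and with it the step has a 25.5 kcal/mol barrier in electronic energy with zero-point energy above the reactant at its lowest located minimum at ωB97M-V/def2-TZVP//B3LYP-D3(BJ)/def2-SVP in the gas phase. Enthalpy is the next kind, which brings a 25.6 kcal/mol barrier in enthalpy above the reactant at its lowest located minimum at ωB97M-V/def2-TZVP//B3LYP-D3(BJ)/def2-SVP in the gas phase. Free energy comes after that, and the harmonic treatment gives a 25.0 kcal/mol barrier in free energy (harmonic, 1 atm) above the reactant at its lowest located minimum at ωB97M-V/def2-TZVP//B3LYP-D3(BJ)/def2-SVP in the gas phase. Treating the low modes after Grimme gives a 25.1 kcal/mol barrier in free energy (low modes after Grimme, 1 atm) above the reactant at its lowest located minimum at ωB97M-V/def2-TZVP//B3LYP-D3(BJ)/def2-SVP in the gas phase. As a shift, going from electronic energy to free energy (low modes after Grimme, 1 atm) at B3LYP-D3(BJ)/def2-SVP in the gas phase lowers the barrier, counted from the reactant at its lowest located minimum, by 2.3 kcal/mol.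

One choice remains, the standard state. A standard state is the reference concentration at which a free energy is quoted, for a dissolved species a fixed number of moles per litre. With the molar reference, the harmonic treatment gives a 25.0 kcal/mol barrier in free energy (harmonic, 1 M) above the reactant at its lowest located minimum at ωB97M-V/def2-TZVP//B3LYP-D3(BJ)/def2-SVP in the gas phase. The low-mode treatment with that reference gives a 25.1 kcal/mol barrier in free energy (low modes after Grimme, 1 M) above the reactant at its lowest located minimum at ωB97M-V/def2-TZVP//B3LYP-D3(BJ)/def2-SVP in the gas phase.

Each of these is a correct barrier of this one saddle point, provided its kind of energy is named. Last comes where the step leads. The step has a reaction energy in electronic energy between the minima at the two ends of the path at ωB97M-V/def2-TZVP//B3LYP-D3(BJ)/def2-SVP in the gas phase that comes to -30.4 kcal/mol. The path shows a reaction energy in electronic energy between the minima at the two ends of the path at B3LYP-D3(BJ)/def2-SVP in the gas phase that comes to -34.2 kcal/mol.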